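The diene `[CH2:1]=[CH:7][C:4](=[CH2:5])C` carries a methyl group on the inner carbon C4, which is bonded to the methylene end C5; the other inner carbon, C7, bears one hydrogen and is bonded to the methylene end C1. In the partner `C[CH:2]=[S:6]`, thioacetaldehyde, C2 bears a methyl group and one hydrogen and is double-bonded to S6. Drawn in full, the reaction is `C[C:4]([CH:7]=[CH2:1])=[CH2:5].C[CH:2]=[S:6]>>C[C:4]1=[CH:7][CH2:1][S:6][C@@H:2](C)[CH2:5]1`. As drawn, from left to right, this step is a hetero-Diels-Alder reaction of a diene with a thiocarbonyl compound. The product `C[C:4]1=[CH:7][CH2:1][S:6][C@@H:2](C)[CH2:5]1` is a ring of six atoms with S6 as its one heteroatom. C5-C2 forms, and C1-S6 forms. C2-S6 drops to a single bond, C5-C4 drops to a single bond, and C7-C1 drops to a single bond. C4-C7 rises to a double bond. In the product, C2 is a stereocentre, bonded to S6, C5, a methyl group and one hydrogen, and it is drawn as a single configuration. Each reaction energy is taken between the separate, relaxed molecules of the two sides; one set of geometries, optimised at B3LYP-D3(BJ)/def2-SVP, serves both levels; electronic energies in the gas phase are used throughout. For this step the calculation gives a reaction energy of -41.8 kcal/mol at B3LYP-D3(BJ)/def2-SVP and of -36.8 kcal/mol at B3LYP-D3(BJ)/def2-TZVP: the reaction energy shifts by +5.0 kcal/mol. Over 160 counted steps of this class, the median shift is +5.4 kcal/mol, with eight of ten between +4.4 kcal/mol and +6.3 kcal/mol; this step is among those counted and lies inside that span. For a further step in this class, its reaction energy at B3LYP-D3(BJ)/def2-SVP plus 5.4 kcal/mol stands for the one at B3LYP-D3(BJ)/def2-TZVP, usually to within 1.0 kcal/mol, as far as that span reaches from the median; it is the shift's spread that the margin measures: how near either level comes to the true value is another matter. Worked on this step, -41.8 kcal/mol plus 5.4 kcal/mol makes -36.4 kcal/mol; the calculation at B3LYP-D3(BJ)/def2-TZVP has -36.8 kcal/mol, a gap of 0.4 kcal/mol, inside the margin; the rule aside, 5.0 kcal/mol separates the value at B3LYP-D3(BJ)/def2-SVP from the value at B3LYP-D3(BJ)/def2-TZVP.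

How often such an estimate holds was counted on some computed cases of the class; for further cases it may hold less often.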